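`CO[C:9]1=[N:4][C@H:5](C2CCCC2)[CH2:7]1`

In this step C7-C5 breaks, C7-C9 rises to a double bond, N4-C5 rises to a double bond, and C9-N4 drops to a single bond; no bond forms between atoms that were unbonded: `CO[C:9]1=[N:4][C@H:5](C2CCCC2)[CH2:7]1>>CO[C:9](/[N:4]=[CH:5]/C1CCCC1)=[CH2:7]`. The reactant is `COC1=N[C@H](C2CCCC2)C1`, a four-membered ring of three carbons and one nitrogen. With labels it is `CO[C:9]1=[N:4][C@H:5](C2CCCC2)[CH2:7]1`. The ring runs from C9 to N4, on to C5, on to C7 and back to C9. C9 carries a methoxy group through its oxygen and bears no hydrogen. N4 carries no substituent. C5 is a stereocentre and carries one hydrogen and a cyclopentyl group. That group is a saturated five-membered ring of carbons, attached through one ring carbon. C7 is a methylene carbon with two hydrogens and no other group. The two substituted ring carbons, C9 and C5, are the two neighbours of N4, and C7 stands between them on the opposite side of the ring. The product is `C=C(/N=C/C1CCCC1)OC`, with labels `CO[C:9](/[N:4]=[CH:5]/C1CCCC1)=[CH2:7]`. The four former ring atoms stand in it in a row, in the order C7, C9, N4, C5. C7 is now a methylene end with both of its hydrogens. C9, next to it, keeps the methoxy group and is the carbon that joins the methylene end to N4. C5 stands at the other end of the row, with its hydrogen and the cyclopentyl group, whose own ring is untouched. The drawn product has no stereocentre. Every hydrogen stays on the carbon that held it, and reactant and product are isomers. This reaction's class has a card, which rests on 41 reactions of our own computing; each is, as drawn, a four-electron ring opening of a 1-azetine, and has a path that joins its two ends; all of them start from a 2-methoxy-1-azetine with a group at position 4. The level is ωB97M-V/def2-TZVP//B3LYP-D3(BJ)/def2-SVP in the gas phase, the energies are electronic, and a barrier counts from the minimum at the reactant end of the path. The card's barriers have a median of 34.8 kcal/mol; eight of ten lie between 27.7 kcal/mol and 38.9 kcal/mol. As an estimate for a member left out, the median of the others has a mean absolute error of 2.9 kcal/mol; for 54% of the members it lies within two kcal/mol. Left out in its turn, this reaction is given 34.8 kcal/mol. The barrier from the calculation itself is 37.1 kcal/mol. This barrier lies inside the span in which eight of ten of the card's barriers lie. At 2.3 kcal/mol too low, the estimate's miss is smaller than the card's mean error of 2.9 kcal/mol. At the saddle point, for C7-C5 eight of ten of the card's reactions have 2.12 Å to 2.17 Å, the card estimates 2.16 Å, and the calculation gives 2.18 Å. By how far its bonds have changed, this is a central transition state.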